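The bonds that have to break in `O=[S:8]1(=O)[CH2:2][CH:5]=[CH:9][C@H:7]1Oc1ccccc1>>O=[S:8]=O.c1ccc(O/[CH:7]=[CH:9]/[CH:5]=[CH2:2])cc1` are C2-S8 and C7-S8, the two links that hold the sulfur in the ring. Nothing has to form between atoms that were apart: the making happens on bonds that are already there. C2-C5 rises to a double bond, C9-C7 rises to a double bond, and C5-C9 drops to a single bond. The ring's one double bond becomes two in the open chain, so the bookkeeping is two carbon-sulfur bonds lost against one extra carbon-carbon double bond gained.

Now the starting material as a synthetic chemist sees it. It is a five-membered ring sulfone: S8 carries two oxygens and stands between C2 and C7, and the ring runs on from C2 through C5 and C9 back to C7. The double bond lies between C5 and C9. C2 is a plain methylene. C7 carries the phenoxy group, and it is the one stereocentre, drawn with a fixed configuration.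

Sulfur leaves as sulfur dioxide with both of its oxygens, so one molecule gives two. What stays behind is the diene, an open chain of four carbons, C7, C9, C5 and C2, with a methylene end at C2 and the phenoxy oxygen still on C7. C7 is an alkene carbon in the product, so the stereocentre is gone, and the new double bond at C9-C7 is drawn trans, with the phenoxy oxygen and C5 on opposite sides. The phenyl ring takes no part in the bond changes as drawn: every change lies in the sulfur ring. How high is the barrier to getting the sulfur out?

Energies are electronic, at B3LYP-D3(BJ)/def2-SVP; the barrier is counted from the minimum at the reactant end of the path; each number in a solvent rests on single points at the gas-phase geometries and is set against the gas phase; 0.5 kcal/mol or less counts as about the same. For the loss of sulfur dioxide from the ring, the calculation finds a barrier of 9.8 kcal/mol in the gas phase. The conductor-like model raises the barrier by 0.5 kcal/mol in acetonitrile and raises it by 0.3 kcal/mol in toluene: both count as about the same as in the gas phase. SMD raises the barrier by 0.6 kcal/mol in acetonitrile and raises it by 0.1 kcal/mol in toluene: the second counts as about the same as in the gas phase. Which of the two continuum models is used, the conductor-like one or SMD, moves the barrier by no more than 0.5 kcal/mol for either solvent. The charges are IAO charges. The labelled atoms are, as drawn, the ring carbons C2, C5, C9 and C7 and the sulfur S8: C2-S8 and C7-S8 break, C2-C5 and C9-C7 rise to double bonds, and C5-C9 drops to a single bond. The labelled atoms bear 0.42 e less charge, whatever its sign, at the transition state than at the reactant end of the path. In every 100 steps computed alike whose labelled atoms bear over 0.10 e less charge, signs aside, at the transition state, acetonitrile in the conductor-like model lowers the barrier in 31, raises it in 34 and leaves it about the same in 35: this step belongs to the 35 with about the same barrier; in SMD acetonitrile raises this step's barrier. For steps of this kind the more reliable ωB97M-V/def2-TZVP puts the gas-phase barrier about 14 kcal/mol higher than B3LYP-D3(BJ)/def2-SVP does, which would make it about 24 kcal/mol for this step.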